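We begin with the groups that sit beside each moving bond, and the first drawing on the board is `COc1cc[c:4]([O:7]C)[c:2](-[c:1]2[c:5]3c(cc[c:8]2F)c(N)c(C(=O)NC2CCC2)n[n:6]3)[cH:3]1`, compound P. Around C2-C1 of compound P, C3 bears a hydrogen, C4 bears a methoxy group, C5 belongs to a fused ring and C8 bears a fluorine. The fused system there holds two six-membered rings, and N6 is the ring nitrogen bonded directly to C5. O7 is the oxygen of the methoxy group on C4, and a second methoxy group sits on the carbon next to C3. The origin of the structures and energies is OrbMol v2, which is a neural network potential. Our second drawing is `C[O:14][c:11]1ccc[cH:15][c:9]1-[c:16]1[cH:10]ccc2[nH]c(C(=O)NC[C@H](N)C(=O)O)c[c:12]21`, compound Q. Around C9-C16 of compound Q, C12 belongs to a fused ring, C10 bears a hydrogen, C11 bears a methoxy group and C15 bears a hydrogen. Here the fused partner pairs a six-membered ring with a five-membered ring that holds one nitrogen, and an amide chain ending in an amino acid hangs from that five-membered ring. O14 is the methoxy oxygen, and H10 is the hydrogen on C10. The third drawing is `CO[c:23]1ccc(C(C)=O)[cH:18][c:21]1-[n:20]1[cH:17]nc2c(Cl)nc[n:19][c:22]21`, compound R. Next to the axis of compound R, C23 bears a methoxy group, C18 bears a hydrogen, C22 belongs to a fused ring and C17 bears a hydrogen. The axis now runs from a ring nitrogen, N20, to a benzene carbon, C21. N20 sits in a five-membered ring fused to a six-membered ring that carries a chlorine, and N19 is the ring nitrogen bonded to C22. An acetyl group occupies the benzene carbon beside C18, whose hydrogen is H18.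

Each shows a biaryl-type turn through the plane. We take compound P first and trace the atoms as the rings pass each other. Going through the plane brings C4 of compound P past C5 and C3 past C8. Where C4 of compound P passes C5, the nearest approach is O7···N6 at 2.53 Å. A turn about C4-O7 of compound P comes with the motion. The angle between the two ring planes of compound P goes from about 60° in the starting form to 11° at the top of the barrier and to about 70° in the final form. The same walk on compound Q takes a benzene ring past the six-membered half of the fused system. In the flat form of compound Q C11 lines up with C10, and C15 with C12. Where C11 of compound Q passes C10, the nearest approach is O14···H10 at 1.95 Å. At the top of the barrier the twist of one ring against the other of compound Q comes to 0°; it is about 55° in the starting form and about 55° in the final form. For compound R the walk takes a benzene ring past a five-membered ring, with a nitrogen at one end of the axis. In the flat form of compound R C22 lines up with C18, and C17 with C23. Where C22 of compound R passes C18, N19···H18 closes to 2.09 Å at the top of the barrier. The twist about N20-C21 of compound R goes from about 50° in the starting form to 0° at the top of the barrier and to about 50° in the final form.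

Now we step back from the drawings and ask: how do the barriers rank across these three compounds? Each molecule has a single computed transition state here, and more may exist. With the ground rules on the board, we prepare to fill in the numbers. The potential imitates ωB97M-V in def2-TZVPD. We rule one column for each compound and take them in the order we drew them. Numbers mean gas-phase electronic energy, counted from the starting form. In the first column we write a climb of 26.3 kcal/mol to the saddle point for compound P. Each barrier comes from one starting conformer only. The end of compound P lies 2.0 kcal/mol above the start. The second column gets a climb of 10.6 kcal/mol to the saddle point for compound Q, and the end of compound Q lies at 0.0 kcal/mol against the start, which counts as level. In the third column we enter a 3.7 kcal/mol barrier for compound R, and the end of compound R lies at 0.0 kcal/mol against the start, which counts as level. The barriers rise in the order compound R, compound Q, compound P. We glance again at the outer edges of the drawings, where compound P has an amide carrying a four-membered ring, compound Q has its amino acid chain, and compound R has its acetyl group and chlorine. These molecules differ in more than the groups next to the axis.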